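`c12cc(ccc1cccc2)NC(=O)N(c1n(C(N2CCS(=O)(=O)CC2)=O)nc(C(C)(C)C)[c:9]1)C[CH:2]=[CH2:4]`

How high is the barrier between the radical carbon C9 of this pyrazole and the inner alkene carbon C2 of its own allyl group? The reaction as drawn is `c12cc(ccc1cccc2)NC(=O)N(c1n(C(N2CCS(=O)(=O)CC2)=O)nc(C(C)(C)C)[c:9]1)C[CH:2]=[CH2:4]>>O=C(n1c2[c:9]([C@@H:2](CN2C(=O)Nc2ccc3ccccc3c2)[CH2:4])c(n1)C(C)(C)C)N1CCS(=O)(=O)CC1`. The change drawn is a closure of a five-membered ring by an aryl radical on an allyl group.

Reading the structures answers the first part of the question: what has to change? C9 is a ring carbon with an unpaired electron and no hydrogen. One ring neighbour of C9 carries the tert-butyl group. The other ring neighbour carries a nitrogen that bears both the allyl group and the urea carbonyl, whose far nitrogen is joined to the naphthyl group. The allyl group reaches C2 through a methylene carbon, and C4 is the terminal alkene carbon. One bond forms, C2-C9. C4-C2 falls to a single bond, and the unpaired electron stands on C4 in the product. The new ring runs through C9, C2, the methylene carbon, the nitrogen and the ring carbon next to C9.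

How long are these two bonds at the transition state? The transition state has C2-C9 of length 2.30 Å at the saddle, beside C4-C2 measuring 1.35 Å at the transition state. For comparison, the structures on either side have a C4-C2 separation of 1.33 Å in the path's first minimum, C4-C2 measuring 1.48 Å in the path's last minimum and C2-C9 measuring 1.52 Å at the product end of the path.

Now the energies. Both energies and geometries were taken from a neural network potential, OrbMol v2. Throughout, barriers count from the starting minimum, as gas-phase free energy (298 K and 1 atm, low modes after Grimme). The ring closure has a barrier of 2.9 kcal/mol. Where does the step finish? It comes with a -31.8 kcal/mol reaction energy between the two end minima. The barrier belongs to a single initial conformer. The potential was trained to match ωB97M-V in def2-TZVPD.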